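`C[c:5]1[cH:2][cH:1]c(=O)o[cH:3]1.c1coc([C:6]#[CH:8])n1>>C[C:5]1=[CH:2][C@H:1]2C(=O)O[C@@H:3]1[C:6](c1ncco1)=[CH:8]2`

`C[c:5]1[cH:2][cH:1]c(=O)o[cH:3]1.CC(C)(C)[C:6]#[CH:8]>>CC(C)(C)[C:6]1=[CH:8][C@@H:1]2C(=O)O[C@H:3]1[C:5](C)=[CH:2]2`

The two reactions drawn here belong to one class: read from left to right, each is a Diels-Alder reaction of a 2-pyrone with an alkyne.

One group separates the two structures: the oxazol-2-yl member carries an oxazole ring on C6 of its terminal alkyne, where the tert-butyl member carries a tert-butyl group. In the oxazol-2-yl member this five-membered ring holds one oxygen and one nitrogen and is joined to C6 through the carbon that stands between those two atoms. In the tert-butyl member C6 is bonded to a quaternary carbon bearing three methyl groups. The other alkyne carbon, C8, bears a hydrogen in both members.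

The second partner is the same molecule in both reactions: a pyrone, a six-membered lactone ring with a methyl group on C5. Its ring runs through C1, C2, C5 and C3 to the ring oxygen and on to the carbonyl carbon, which closes back to C1. Two bonds form, C1-C8 and C3-C6, and no bond breaks as drawn. C6 is one of the atoms that gain a bond: the changed group sits directly on a reacting atom. C1-C2 and C5-C3 drop to single bonds, C2-C5 rises to a double bond, and C6-C8 drops to a double bond. Each product is a bicyclic lactone with C1 and C3 as bridgeheads, linked by three bridges of two atoms each: C2 and C5, C6 and C8, and the carbonyl carbon and ring oxygen.

A gap is called only where it is larger than 1.0 kcal/mol; the zero of both barriers is the separated molecules; the geometries come from B3LYP-D3(BJ)/def2-SVP for both kinds of energy, the harmonic frequencies from the same level; the level B3LYP-D3(BJ)/def2-SVP and the gas phase hold for every barrier here; for the free energies every molecule counts as an ideal gas at 1 atm and 298.15 K; two freely moving molecules have become one body at the saddle point, which trades translation and rotation for vibration, and the free energy counts this trade where the electronic energy does not.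

The barriers in electronic energy are 13.8 kcal/mol for the oxazol-2-yl member and 19.7 kcal/mol for the tert-butyl member: the oxazol-2-yl member has the lower one, by 5.9 kcal/mol.

In free energy one finds a barrier of 27.4 kcal/mol for the oxazol-2-yl member and of 33.1 kcal/mol for the tert-butyl member; between the two lies a gap of 5.7 kcal/mol, the oxazol-2-yl member being the lower.

Going from electronic energy to free energy, the barrier of the oxazol-2-yl member moves by +13.6 kcal/mol, that of the tert-butyl member by +13.4 kcal/mol; with its sign, as the tert-butyl member's barrier less the oxazol-2-yl member's, the gap reads +5.9 kcal/mol and then +5.7 kcal/mol: a move of 0.2 kcal/mol.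

Over 533 counted pairs, made of 315 reactions of this class, the same change of the kind of energy moves a barrier by 13.3 kcal/mol in the median and a pair's gap by 0.6 kcal/mol, sizes without sign; eight of ten gaps move by 1.9 kcal/mol or less; where the gap is called in electronic energy, in 344 pairs, the order holds in free energy in 265, turns in 4 and is too close to call in 75; the count holds this pair too.

If a further pair of this class is in question, the gap in free energy is usually found within 1.9 kcal/mol of the gap in electronic energy; the barriers themselves move at least twice as far: 13.3 kcal/mol in the median against 0.6 kcal/mol; none of these numbers says how accurate the harmonic treatment is.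

The gap of this pair moves by 0.2 kcal/mol, which lies within the 1.9 kcal/mol of eight in ten; the oxazol-2-yl member has the lower barrier in electronic energy and in free energy alike: the order holds.

How often such an estimate holds was counted on some computed cases of the class; for further cases it may hold less often.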